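What does swapping the group next to the bridgehead do to the barrier in this ring system?

Let us read the drawing before any number, beginning with the isopropyl member: `CC(C)[C@H]1[C@H]([N+](=O)[O-])[C@@H:3]2[CH:1]=[N:8][C@@:6]1(C)[N:7]=[N:9]2`. C3 and C6 are the two bridgeheads, and three two-atom bridges join them: N7 and N9, then C1 and N8, then a pair of saturated carbons. C6 carries a methyl group and is bonded to N7, to N8 and to the ring carbon that holds the isopropyl group. C3 carries a hydrogen and is bonded to N9, to C1 and to the ring carbon that holds the nitro group.

The other members differ in one place only. `CC[C@@H]1[C@@H]([N+](=O)[O-])[C@H:3]2[CH:1]=[N:8][C@:6]1(C)[N:7]=[N:9]2` has an ethyl group there, `C[C@:6]12[N:8]=[CH:1][C@H:3]([N:9]=[N:7]1)[C@@H]([N+](=O)[O-])[C@@H]2C1CC1` a cyclopropyl group and `C[C@:6]12[N:8]=[CH:1][C@H:3]([N:9]=[N:7]1)[C@@H]([N+](=O)[O-])[C@@H]2C(F)(F)F` a trifluoromethyl group. Three of these groups are hydrocarbon groups, and the fourth bears three fluorine atoms. In every member the varied group stands on the ring carbon bonded to C6, outside the set of atoms that change their bonds.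

The reaction as drawn is `CC(C)[C@H]1[C@H]([N+](=O)[O-])[C@@H:3]2[CH:1]=[N:8][C@@:6]1(C)[N:7]=[N:9]2>>CC(C)[C@H]1[C@H]([N+](=O)[O-])[CH:3]=[CH:1][N:8]=[C:6]1C.[N:9]#[N:7]`. C6-N7 and N9-C3 both break, and the two nitrogen atoms leave as dinitrogen, with N7-N9 rising to a triple bond. One ring stays behind, in which C6-N8 rises to a double bond, C3-C1 rises to a double bond and C1-N8 drops to a single bond. The same bonds change in all four members.

Here is what a forecast from the structures alone expected. The forecaster reasoned that a larger group next to C6 would destabilize the rigid bicycle more than the transition state and would thus lower the barrier. It also reasoned that C6 would turn electron-poor as the departing dinitrogen took electron density away. Releasing alkyl groups should therefore help, and a strongly withdrawing group should hurt. The forecaster expected the lowest barrier for isopropyl as the largest and most releasing of the alkyl groups. Cyclopropyl should come next for its donating bent bonds and its edge in size over ethyl. Ethyl should sit third as the plainest alkyl group. The forecaster expected the highest barrier for trifluoromethyl, with its inductive pull outweighing the help from its size.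

Now the numbers. The level is ωB97M-V/def2-TZVP//B3LYP-D3(BJ)/def2-SVP in the gas phase and the energies are given in electronic energy, unless something else is named; a barrier is counted from the reactant at its lowest located minimum. As to the sequence of the four, the blind forecast that the barriers would rise in the order the isopropyl member, the cyclopropyl member, the ethyl member and the trifluoromethyl member stays open: the calculation does not settle it: in rising order of the barrier in electronic energy above the reactant at its lowest located minimum at ωB97M-V/def2-TZVP//B3LYP-D3(BJ)/def2-SVP in the gas phase: the trifluoromethyl member, 8.9 kcal/mol, and the ethyl member, 9.3 kcal/mol, and the cyclopropyl member, 9.5 kcal/mol, and the isopropyl member, 9.9 kcal/mol, about the same. The calculation leaves a range of 1.0 kcal/mol between the lowest and the highest value of the barrier in electronic energy above the reactant at its lowest located minimum at ωB97M-V/def2-TZVP//B3LYP-D3(BJ)/def2-SVP in the gas phase in the series.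

Which other quantities differ from member to member? Take the reaction energy first. We start from a reaction energy for the isopropyl member of -36.2 kcal/mol in electronic energy between the separate, relaxed molecules of the two sides at ωB97M-V/def2-TZVP//B3LYP-D3(BJ)/def2-SVP in the gas phase. Beside it stands a reaction energy for the ethyl member of -36.7 kcal/mol in electronic energy between the separate, relaxed molecules of the two sides at ωB97M-V/def2-TZVP//B3LYP-D3(BJ)/def2-SVP in the gas phase. Next comes a reaction energy for the cyclopropyl member of -36.6 kcal/mol in electronic energy between the separate, relaxed molecules of the two sides at ωB97M-V/def2-TZVP//B3LYP-D3(BJ)/def2-SVP in the gas phase. Then there is a reaction energy for the trifluoromethyl member of -37.5 kcal/mol in electronic energy between the separate, relaxed molecules of the two sides at ωB97M-V/def2-TZVP//B3LYP-D3(BJ)/def2-SVP in the gas phase.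

Now compare the two breaking bonds at the saddle point. N9-C3 at the transition state of the isopropyl member, 1.85 Å, is longer than C6-N7, 1.78 Å, and N9-C3 at the transition state of the ethyl member, 1.84 Å, is longer than C6-N7, 1.77 Å. For the other two members, N9-C3 at the transition state of the cyclopropyl member, 1.84 Å, is longer than C6-N7, 1.78 Å, and N9-C3 at the transition state of the trifluoromethyl member, 1.83 Å, is longer than C6-N7, 1.78 Å.

Lengths are one yardstick, and there is a second one to bring in. Bond orders are Wiberg bond orders in the IAO basis, at B3LYP-D3(BJ)/def2-SVP. How far has each breaking bond come on that scale? C6-N7 has covered 36% of the way to its product bond order at the transition state of the isopropyl member, and N9-C3 has covered 39% of the way to its product bond order. C6-N7 has covered 34% of the way to its product bond order at the transition state of the ethyl member, and N9-C3 has covered 38% of the way to its product bond order. C6-N7 has covered 35% of the way to its product bond order at the transition state of the cyclopropyl member, and N9-C3 has covered 38% of the way to its product bond order. C6-N7 has covered 34% of the way to its product bond order at the transition state of the trifluoromethyl member, and N9-C3 has covered 37% of the way to its product bond order.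

Reading those pairs member by member, at the transition state of the isopropyl member, N9-C3 and C6-N7 are about equally far along, and N9-C3 and C6-N7 are about equally far along at the transition state of the ethyl member. Likewise, N9-C3 and C6-N7 are about equally far along at the transition state of the cyclopropyl member, and at the transition state of the trifluoromethyl member, N9-C3 and C6-N7 are about equally far along. As for the place of the saddle point along the path, the transition state is early in all four members.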